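`CNC(=O)/[CH:3]=[CH:1]/[O:7][CH2:6]/[CH:5]=[CH:2]/C`

Two events define this step as drawn: C3-C2 forms and O7-C6 breaks. The reactant `CNC(=O)/[CH:3]=[CH:1]/[O:7][CH2:6]/[CH:5]=[CH:2]/C` holds both partners in one chain. C3 and C1 make up the double bond that carries the amide group at C3 and the ether oxygen O7 at C1; O7 is tied through the methylene C6 to a second double bond, C5 to C2, which ends in a methyl group. In the product `CNC(=O)[C@H:3]([C@@H:2](C)[CH:5]=[CH2:6])[CH:1]=[O:7]` the remaining four bonds of the list have changed places. C1-O7 rises to a double bond, giving an aldehyde, and C6-C5 rises to a double bond, giving a terminal vinyl group. C3-C1 drops to a single bond, and C5-C2 drops to a single bond. C3 and C2 both become stereocentres in the product.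

At the saddle point the reacting atoms form a ring of six atoms, in a chair shape, with the amide carbonyl group s-cis to the reacting C3-C1 double bond. The geometry of this saddle point, and of the minima on both sides of it, was optimised at B3LYP-D3(BJ)/def2-SVP in the gas phase; every other level discussed below is a single point on those structures.

What this case can show is limited to one matter. How high is the barrier at the level of the geometry, and what does each of the other two levels make of it? A convention comes before any energy: unless something else is named, an energy here is an electronic energy at B3LYP-D3(BJ)/def2-SVP in the gas phase, and a barrier is counted from the reactant at its lowest located minimum. For the climb from the open chain to the chair, the optimisation level yields a barrier in electronic energy above the reactant at its lowest located minimum at B3LYP-D3(BJ)/def2-SVP in the gas phase that comes to 26.4 kcal/mol. The accompanying balance is a -11.9 kcal/mol reaction energy in electronic energy between the separate, relaxed molecules of the two sides at B3LYP-D3(BJ)/def2-SVP in the gas phase.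

The other basis set under the same functional name comes next. Here the single points return a barrier in electronic energy above the reactant at its lowest located minimum at B3LYP-D3(BJ)/6-31G(d)//B3LYP-D3(BJ)/def2-SVP in the gas phase that comes to 24.6 kcal/mol, beside a -12.5 kcal/mol reaction energy in electronic energy between the separate, relaxed molecules of the two sides at B3LYP-D3(BJ)/6-31G(d)//B3LYP-D3(BJ)/def2-SVP in the gas phase. Set against the geometry's own level, going from B3LYP-D3(BJ)/def2-SVP to B3LYP-D3(BJ)/6-31G(d)//B3LYP-D3(BJ)/def2-SVP, in electronic energy in the gas phase, lowers the barrier, counted from the reactant at its lowest located minimum, by 1.8 kcal/mol.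

The third level remains. On the same structures it leads to a barrier in electronic energy above the reactant at its lowest located minimum at ωB97X-D/6-311+G(d,p)//B3LYP-D3(BJ)/def2-SVP in the gas phase that comes to 30.7 kcal/mol, with a -14.2 kcal/mol reaction energy in electronic energy between the separate, relaxed molecules of the two sides at ωB97X-D/6-311+G(d,p)//B3LYP-D3(BJ)/def2-SVP in the gas phase. As for the shift, going from B3LYP-D3(BJ)/def2-SVP to ωB97X-D/6-311+G(d,p)//B3LYP-D3(BJ)/def2-SVP, in electronic energy in the gas phase, raises the barrier, counted from the reactant at its lowest located minimum, by 4.2 kcal/mol.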